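The question is this: for the step `CO[C:8]1=[CH:6][C@@H:2](c2ccncc2)[C:7]1=O>>CO[C:8](/[CH:6]=[CH:2]\c1ccncc1)=[C:7]=O`, how high is the barrier, how long is C7-C2 at the transition state, and where on the path does that transition state lie?

The forecaster thought at once that the carbonyl carbon C7 should readily take up the ketene geometry. As drawn, from left to right, this step is an electrocyclic ring opening of a cyclobutenone to a vinylketene. The reactant is a four-membered carbon ring. In it, C7 carries the carbonyl oxygen, C8 carries the methoxy group, and C2 carries the pyridyl group and one hydrogen. C7-C2 breaks, C8-C6 drops to a single bond, and C6-C2 and C7-C8 each rise to a double bond. In the product `CO[C:8](=[C:7]=O)/[CH:6]=[CH:2]\c1ccncc1` the chain runs from the ketene oxygen through C7, C8 and C6 to C2. The methoxy group stays on C8, and the pyridyl group stays on C2.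

The forecaster reasoned that the barrier should be a balance between the energy released by the opening ring and the sigma bond lost. It also expected the oxygen to stabilise the developing ketene. Lone-pair donation from the methoxy group should help the transition state somewhat. The forecaster expected the pyridyl group to conjugate with the new double bond at C2 and to stabilise the partial radical or allylic character at that carbon. The forecaster concluded that these effects should lower the barrier and settled on a figure for it.

The forecaster expected the breaking bond at the transition state to be stretched past a normal single bond yet short of full cleavage. It reasoned that the rehybridisation of C2 and C7 and the rotation of the substituents should happen alongside the stretching. The forecaster assumed that the step would be close to thermoneutral or slightly uphill. It pictured a geometry roughly midway between closed ring and open ketene, and it concluded that the transition state should be central.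

The answer begins at the saddle point itself. The saddle point of this step has a single imaginary frequency of 487i cm-1. The path has a single stage.

How long is the breaking bond? The optimised structures place C7-C2 at 1.58 Å at the reactant end of the path and C7-C2 at 2.24 Å at the transition state. The forecast of 2.10 Å for C7-C2 came out 0.14 Å too short, which counts as a hit.

How far have the charges and the bonds moved at that point? Bond orders are Wiberg bond orders in the IAO basis and charges are IAO charges. The carbonyl carbon carries 0.35 e on C7 at the reactant end of the path, and it carries 0.35 e on C7 at the transition state. The carbon with the pyridyl group carries -0.15 e on C2 at the reactant end of the path, and it carries -0.19 e on C2 at the transition state. Among the bonds, the saddle point has C7-C2 with a bond order of 0.33 and C8-C6 with a bond order of 1.37. Beside these stand C7-C8 with a bond order of 1.26 and C6-C2 with a bond order of 1.33. The position of the saddle point comes from the breaking bond. C7-C2 stands at 67% of its change in bond order. The blind forecast that the transition state would be central does not hold: the saddle point is late.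

What remains is the energy. Energies are given in enthalpy at B3LYP-D3(BJ)/def2-SVP in the gas phase, unless something else is named, and a barrier is counted from the minimum at the reactant end of the path. Between the two ends of the step the calculation places a 10.1 kcal/mol reaction energy in enthalpy between the minima at the two ends of the path at B3LYP-D3(BJ)/def2-SVP in the gas phase. At this level, the step is further uphill than the forecaster assumed. For the polar medium, going from the gas phase to the SMD (solvation model based on density) continuum model of acetonitrile at B3LYP-D3(BJ)/def2-SVP, in electronic energy, moves the barrier, counted from the minimum at the reactant end of the path, by 0.5 kcal/mol, which counts as about the same. For the nonpolar medium, going from the gas phase to the SMD (solvation model based on density) continuum model of toluene at B3LYP-D3(BJ)/def2-SVP, in electronic energy, moves the barrier, counted from the minimum at the reactant end of the path, by 0.6 kcal/mol, which counts as about the same.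

How high is the barrier, then? One treatment of the energy yields a barrier of 31.8 kcal/mol in enthalpy above the minimum at the reactant end of the path at M06-2X/6-31G(d)//B3LYP-D3(BJ)/def2-SVP in the gas phase. A second yields a barrier of 30.5 kcal/mol in enthalpy above the minimum at the reactant end of the path at M06-2X/def2-TZVP//B3LYP-D3(BJ)/def2-SVP in the gas phase. A third yields a barrier of 30.5 kcal/mol in enthalpy above the minimum at the reactant end of the path at PBE0-D3(BJ)/def2-SVP//B3LYP-D3(BJ)/def2-SVP in the gas phase. Last stands a barrier of 26.7 kcal/mol in enthalpy above the minimum at the reactant end of the path at B3LYP-D3(BJ)/def2-SVP in the gas phase. The blind forecast of 27.0 kcal/mol for the barrier in enthalpy above the minimum at the reactant end of the path at B3LYP-D3(BJ)/def2-SVP in the gas phase came out 0.3 kcal/mol too high, which counts as a hit.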